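Let us start with what is on the board: `[CH3:1][OH:5].C/[N:8]=[CH:6]/c1cccnc1>>[CH2:1]=[O:5].C[NH:8][CH2:6]c1cccnc1`. On the left, C1 carries the oxygen O5 and three hydrogens, one of them H1; O5 carries H5, and nothing else sits on that small molecule. In the other partner, C6 carries one hydrogen and the pyridine ring, and the ring nitrogen stands one carbon away from the ring carbon that is bonded to C6. N8 carries a methyl group, and C6 and N8 are joined by a double bond as drawn.

As drawn, from left to right, this step is an uncatalysed transfer of two hydrogens from an alcohol to an imine.

Reading across the arrow, H1-C1 and O5-H5 break, while H1-C6 and H5-N8 form. C1-O5 rises to a double bond and C6-N8 drops to a single bond, as the products are drawn.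

Now to what one would expect from these structures alone. The forecaster reasoned that no metal and no base would lower the cost of breaking H1-C1, and it judged the barrier by that cost. The forecaster expected the overall energy change to be close to thermoneutral, so the transition state should sit near the middle of the path. In the forecaster's view, H1-C1 would have to stretch appreciably before H1 could bond to C6, so H1-C1 should change before H1-C6. The forecaster pictured H5 moving from O5 to N8 along with the transfer of H1, and it concluded that the path would run in one stage with a single transition state.

We fix our terms on the board. Barriers are counted from the complex of the two partners; unless something else is named they are given in electronic energy, in the gas phase, at B3LYP-D3(BJ)/def2-SVP. By bond order is meant the Wiberg bond order in the IAO basis.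

Where does the transition state lie? The transition state comes at 44% of the stretch of the path in which the bonds change. The atoms to watch are H1 and H5: at 44% of the stretch of the path in which the bonds change the electronic energy at B3LYP-D3(BJ)/def2-SVP in the gas phase is 35.2 kcal/mol above the complex of the two partners, with H1-C6 at 1.53 Å (bond order 0.33), H5-N8 at 1.10 Å (0.68), H1-C1 at 1.29 Å (0.57), O5-H5 at 1.47 Å (0.21). The climb to this point comes out as a 40.1 kcal/mol barrier in electronic energy above the complex of the two partners at ωB97M-V/def2-TZVP//B3LYP-D3(BJ)/def2-SVP in the gas phase. Beside it stands a 35.2 kcal/mol barrier in electronic energy above the complex of the two partners at B3LYP-D3(BJ)/def2-SVP in the gas phase. The blind forecast of 40.0 kcal/mol for the barrier in electronic energy above the complex of the two partners at B3LYP-D3(BJ)/def2-SVP in the gas phase came out 4.8 kcal/mol too high.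

How far have the bonds come at that point? The blind forecast that the transition state would be central holds: judged by how far the bond changes have come at the transition state, 55% on average (under 40% early, over 60% late), the transition state is central; the per cent of the stretch says where it lies on the way, which is another measure.

Do the bonds change together or one after the other? Along the path H1-C1 lags behind O5-H5. Next to that, along the path H1-C6 lags behind H5-N8. As for the pair at H1, the blind forecast that H1-C1 would change before H1-C6 along the path stays open: the calculation does not settle it. The forecast that the path would run in one stage holds: the path has a single stage.

Now we turn to H1-C6 and H5-N8 once more: at 97% of the stretch of the path in which the bonds change the electronic energy at B3LYP-D3(BJ)/def2-SVP in the gas phase is 17.0 kcal/mol above the complex of the two partners, with H1-C6 at 1.13 Å (bond order 0.85), H5-N8 at 1.02 Å (0.86), H1-C1 at 1.98 Å (0.06), O5-H5 at 1.86 Å (0.04). The point at 97% of that stretch is not the path's end: its energy stands 5.2 kcal/mol above the minimum at the product end of the path. The calculation gives a reaction energy of 11.8 kcal/mol in electronic energy between the minima at the two ends of the path at B3LYP-D3(BJ)/def2-SVP in the gas phase.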